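On the left of `CS[C:7](=[S:4])[O:9][CH2:5][CH:6](C)C>>CS[C:7]([SH:4])=[O:9].C[C:6](C)=[CH2:5]`, C7 carries a methylsulfanyl group, the thione sulfur S4 and the oxygen O9; O9 is joined to the methylene carbon C5, and C5 to C6, which bears two methyl groups and the hydrogen H6. As drawn, from left to right, this step is a Chugaev elimination. The left side is the single molecule `CS[C:7](=[S:4])[O:9][CH2:5][CH:6](C)C`, a xanthate ester. The right side holds two molecules: `[CH2:5]=[C:6](C)C`, which is isobutene, and `CS[C:7](=[O:9])[SH:4]`, a dithiocarbonate with a hydrogen on sulfur. Between the two sides, H6 passes from C6 to S4: H6-S4 is the new bond, and H6-C6 is lost. C5-O9 breaks, separating the unit of C5 and C6 from O9. C6-C5 rises to a double bond, O9-C7 rises to a double bond, and C7-S4 drops to a single bond. Only the level of the energy changes: the geometries are those of B3LYP-D3(BJ)/def2-SVP; the energies are electronic, in the gas phase; reaction energies are differences between the separate, relaxed molecules of the two sides. This step's reaction energy is 12.3 kcal/mol at B3LYP-D3(BJ)/def2-SVP and 6.8 kcal/mol at B3LYP-D3(BJ)/def2-TZVP; the shift is -5.5 kcal/mol. In this class, with 148 steps counted, the shift has its median at -5.9 kcal/mol; -7.3 kcal/mol to -5.0 kcal/mol holds eight of ten; this step is not among those counted; it lies inside that span. Given a further step of the class, take 5.9 kcal/mol off the value at B3LYP-D3(BJ)/def2-SVP, and the result estimates its reaction energy at B3LYP-D3(BJ)/def2-TZVP, with a margin of 1.4 kcal/mol, that span's farthest reach from its median; what the margin covers is the shift's spread among the counted steps, not the error of either level. Worked on this step, 12.3 kcal/mol less 5.9 kcal/mol makes 6.4 kcal/mol, against 6.8 kcal/mol at B3LYP-D3(BJ)/def2-TZVP, 0.4 kcal/mol away, inside the margin.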